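`C[N+:6](=[CH2:8])[N-:5]C(=O)c1ccccc1.N#CC[C:7]#[CH:9]>>C[N:6]1[CH2:8][CH:9]=[C:7](CC#N)[N:5]1C(=O)c1ccccc1`

`COC(=O)[N-:5][N+:6](C)=[CH2:8].N#CC[C:7]#[CH:9]>>COC(=O)[N:5]1[N:6](C)[CH2:8][CH:9]=[C:7]1CC#N`

One class holds both reactions shown: taken from left to right as drawn, either one is a 1,3-dipolar cycloaddition of an azomethine imine to an alkyne.

The single change between the two structures is the group on the carbonyl carbon of the azomethine imine: a phenyl ring in the phenyl member, a methoxy group in the methoxy member. The left-hand side of each reaction holds two molecules. One is the azomethine imine, in which N6 carries a methyl group and a positive formal charge and is double-bonded to the methylene carbon C8. N6 is also bonded to N5, which carries a negative formal charge and the acyl group. The other molecule is the alkyne, with a terminal carbon C9 bearing hydrogen and an internal carbon C7 bearing a cyanomethyl group. The right-hand side holds one molecule, a five-membered ring of N5, N6, C8, C9 and C7, in which both formal charges are gone. The ring has two new bonds, C8-C9 and N5-C7. C8-N6 drops to a single bond, and C9-C7, a triple bond on the left-hand side, is a double bond in the ring. On both sides the changed group is bonded to the carbonyl carbon, and that carbon is bonded to N5. The group therefore stands one atom away from N5, an atom whose bonds change: beside the negatively charged nitrogen on the left-hand side, and beside a ring nitrogen on the right-hand side.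

The four reaction energies are computed at B3LYP-D3(BJ)/def2-SVP for the gas phase; lower means further towards the negative; at 1.0 kcal/mol or less apart, two reaction energies are too close to call; both reaction energies are defined alike: the difference between the separate, relaxed molecules of the two sides, with the left-hand side subtracted; structures are not part of the comparison: reactants and products are those of B3LYP-D3(BJ)/def2-SVP, and so are the harmonic frequencies; in the free energies the temperature is 298.15 K and each molecule is an ideal gas at 1 atm; two molecules end as one in both reactions: translation and rotation are given up for vibration, a loss of entropy that the free energy counts and the electronic energy does not.

The phenyl member has a reaction energy of -64.9 kcal/mol in electronic energy, the methoxy member one of -72.5 kcal/mol; the two differ by 7.6 kcal/mol, with the methoxy member the lower.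

For the reaction energy in free energy the calculation returns -47.2 kcal/mol for the phenyl member and -54.6 kcal/mol for the methoxy member; the two differ by 7.4 kcal/mol, with the methoxy member the lower.

The difference, the methoxy member's reaction energy less the phenyl member's, is what a formal exchange would cost or give: the methoxy member's reaction forwards together with the phenyl member's backwards.

As the kind of energy changes, the phenyl member's reaction energy shifts by +17.7 kcal/mol, the methoxy member's by +17.9 kcal/mol; the difference between the two changes by 0.2 kcal/mol, from -7.6 kcal/mol to -7.4 kcal/mol.

The count for this class covers 263 pairs built from 257 reactions: this change of the kind of energy shifts a reaction energy by 18.0 kcal/mol and the difference within a pair by 0.5 kcal/mol, median sizes; in eight pairs out of ten the difference changes by at most 1.0 kcal/mol; ranking is possible in electronic energy for 197 pairs: in free energy the ranking comes out the same in 194, opposite in none, too close to call in 3; the pairs counted for the class include this pair.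

Looking ahead to the next pair of this class, take the difference as it stands in electronic energy and use that value in free energy: eight pairs out of ten stay within 1.0 kcal/mol; the lower member stays the lower in 194 of 197 pairs that can be ranked; one reaction energy alone shifts by 18.0 kcal/mol in the median, at least double the 0.5 kcal/mol of a difference; the counts compare one setting with the other and give no verdict on the harmonic treatment.

This pair's own difference changes by 0.2 kcal/mol between the two settings, within the rule's 1.0 kcal/mol; and the methoxy member keeps the lower reaction energy from electronic energy to free energy.

How often such an estimate holds was counted on some computed cases of the class; for further cases it may hold less often.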